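`O=C[C:2]([CH:1]=[CH2:6])=[CH2:7].c1csc([CH:9]=[O:8])c1`

When the group on C2 of this diene changes from methyl to formyl, what happens to the two new bonds at the transition state?

I write the formyl member down: `O=C[C:2]([CH:1]=[CH2:6])=[CH2:7].c1csc([CH:9]=[O:8])c1>>O=C[C:2]1=[CH:1][CH2:6][C@H:9](c2cccs2)[O:8][CH2:7]1`. The methyl member has `C=CC(=C)C` as its diene and meets the same aldehyde, `O=Cc1cccs1`. Nothing else differs.

I read the diene as C6, C1, C2, C7. The aldehyde brings C9 and O8. Two bonds form: C6-C9 and C7-O8. C1-C2 rises to a double bond. C6-C1, C2-C7 and C9-O8 each drop to a single bond. The product ring has six atoms.

Where does the change sit? On C2. C2 takes on no new neighbour. It is bonded directly to C7, one of the two diene atoms that gain a bond. C6 is the other one, at the opposite end of the diene.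

That leaves me three questions. How much does the barrier move? Which new bond does the change reach? Do the two bonds keep pace within each member?

I start with the energy. Unless something else is named, an energy here is an electronic energy at ωB97M-V/def2-TZVP on geometries from B3LYP-D3(BJ)/def2-SVP in the gas phase, and a barrier is counted from the separated molecules. In the calculation, from the methyl member to the formyl member the barrier in electronic energy above the separated molecules at ωB97M-V/def2-TZVP//B3LYP-D3(BJ)/def2-SVP in the gas phase goes down by 5.5 kcal/mol, from 28.4 kcal/mol to 22.9 kcal/mol.

Now each transition state, bond by bond. C7 is the neighbour of the changed group. The bond to look at now is C7-O8. Here C7-O8 at the transition state of the methyl member, 1.96 Å, is longer than that bond at the transition state of the formyl member, 1.73 Å. Then I go to the opposite end of the diene. C6-C9 at the transition state of the formyl member, 2.34 Å, is longer than that bond at the transition state of the methyl member, 2.09 Å.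

Next I want progress, and I fix my measure. By bond order is meant the Wiberg bond order in the IAO basis, at B3LYP-D3(BJ)/def2-SVP. How evenly do the two bonds change? The synchronicity at the transition state of the formyl member, 0.67, is smaller than that at the transition state of the methyl member, 0.98. Within each member, which new bond has come further? C6-C9 and C7-O8 are about equally far along at the transition state of the methyl member. At the transition state of the formyl member, C6-C9 is less advanced than C7-O8. How far has the pair come overall? The mean share of their change in bond order that the two forming bonds have made at the transition state of the methyl member, 43%, and that at the transition state of the formyl member, 44%, are about the same. Along the path, the transition state is central in both members.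

Then the end of the step, the ring products `O=CC1=CC[C@H](c2cccs2)OC1` and `CC1=CC[C@H](c2cccs2)OC1`. The reaction energy in electronic energy between the separate, relaxed molecules of the two sides at ωB97M-V/def2-TZVP//B3LYP-D3(BJ)/def2-SVP in the gas phase for the methyl member, -23.4 kcal/mol, is higher than that for the formyl member, -26.6 kcal/mol.

And the C6-C9 distance at the transition state beside the barrier?

In this pair the lower barrier in electronic energy above the separated molecules at ωB97M-V/def2-TZVP//B3LYP-D3(BJ)/def2-SVP in the gas phase goes with the longer C6-C9 distance at the transition state.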